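In `CC(=O)/[CH:3]=[N+:7](/C)[O-:4].CN(C)[CH:6]=[CH2:8]>>CC(=O)[C@H:3]1[N:7](C)[O:4][C@@H:6](N(C)C)[CH2:8]1`, C3 carries an acetyl group and one hydrogen and is double-bonded to N7. N7 bears a methyl group and O4, with a positive formal charge on N7 and a negative one on O4. On the alkene, C6 carries the dimethylamino group, and C8 is a methylene end. As drawn, from left to right, this step is a 1,3-dipolar cycloaddition of a nitrone to an alkene.

Two bonds form, C3-C8 and O4-C6, and a five-membered ring closes through C3, N7, O4, C6 and C8. In the same step C3-N7 drops to a single bond, and so does C8-C6. In the drawn product the acetyl group therefore sits on the ring carbon next to nitrogen, and the dimethylamino group sits on the ring carbon next to oxygen, with the methylene carbon between those two carbons.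

The saddle point studied here is exo, with the acetyl carbonyl group s-trans to the reacting C3-N7 double bond, and with the reacting atoms in a ring of five atoms. It and the minima on both sides were optimised at B3LYP-D3(BJ)/def2-SVP, and every other level enters as a single point on those geometries. How high is the barrier to closing this ring, and how far does its number differ from level to level? Energies are given in electronic energy at B3LYP-D3(BJ)/def2-SVP in the gas phase and a barrier is counted from the separated molecules, unless something else is named.

The shifts come ahead of the barriers themselves, starting with the dispersion term of the geometry's level. Here, at B3LYP-D3(BJ)/def2-SVP, in electronic energy, the D3(BJ) dispersion term lowers the barrier, counted from the separated molecules, by 9.6 kcal/mol. Among the single points, from B3LYP-D3(BJ)/def2-SVP to PBE0-D3(BJ)/def2-TZVP//B3LYP-D3(BJ)/def2-SVP the barrier, counted from the separated molecules, rises by 3.3 kcal/mol; both barriers are in electronic energy in the gas phase. Next, from B3LYP-D3(BJ)/def2-SVP to ωB97M-V/def2-TZVP//B3LYP-D3(BJ)/def2-SVP the barrier, counted from the separated molecules, rises by 5.0 kcal/mol; both barriers are in electronic energy in the gas phase. Then, from B3LYP-D3(BJ)/def2-SVP to ωB97X-D/def2-TZVP//B3LYP-D3(BJ)/def2-SVP the barrier, counted from the separated molecules, rises by 6.4 kcal/mol; both barriers are in electronic energy in the gas phase. As for the barriers themselves, level after level on the same structures (the saddle point and the minima on both sides, from B3LYP-D3(BJ)/def2-SVP), the barrier in electronic energy above the separated molecules in the gas phase reads 5.9 kcal/mol at B3LYP-D3(BJ)/def2-SVP, 15.5 kcal/mol at B3LYP/def2-SVP, 9.2 kcal/mol at PBE0-D3(BJ)/def2-TZVP, 10.9 kcal/mol at ωB97M-V/def2-TZVP and 12.3 kcal/mol at ωB97X-D/def2-TZVP.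

What remains is the energy of the whole step, from the two open-chain molecules to the ring on the right of the reaction. The calculation arrives at a reaction energy that comes to -27.0 kcal/mol in electronic energy between the separate, relaxed molecules of the two sides at B3LYP-D3(BJ)/def2-SVP in the gas phase. Beside it stands a reaction energy that comes to -18.6 kcal/mol in electronic energy between the separate, relaxed molecules of the two sides at B3LYP/def2-SVP//B3LYP-D3(BJ)/def2-SVP in the gas phase. The remaining single points yield a reaction energy that comes to -29.2 kcal/mol in electronic energy between the separate, relaxed molecules of the two sides at PBE0-D3(BJ)/def2-TZVP//B3LYP-D3(BJ)/def2-SVP in the gas phase, a reaction energy that comes to -33.9 kcal/mol in electronic energy between the separate, relaxed molecules of the two sides at ωB97M-V/def2-TZVP//B3LYP-D3(BJ)/def2-SVP in the gas phase and a reaction energy that comes to -29.1 kcal/mol in electronic energy between the separate, relaxed molecules of the two sides at ωB97X-D/def2-TZVP//B3LYP-D3(BJ)/def2-SVP in the gas phase.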